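`CO[c:5]1[cH:6][cH:1]c(=O)o[cH:2]1.C[C:8]#[C:3]Br>>CO[C:5]1=[CH:6][C@H:1]2C(=O)O[C@@H:2]1[C:8](C)=[C:3]2Br`

`O=c1o[cH:2][c:5](C(F)(F)F)[cH:6][cH:1]1.C[C:8]#[C:3]Br>>C[C:8]1=[C:3](Br)[C@@H:1]2C(=O)O[C@H:2]1[C:5](C(F)(F)F)=[CH:6]2`

The two reactions drawn here belong to one class: read from left to right, each is a Diels-Alder reaction of a 2-pyrone with an alkyne.

What stays the same in the methoxy member and the trifluoromethyl member is the alkyne and the skeleton of the pyrone. The alkyne is a chain of three carbons: a methyl group on C8, a bromine atom on C3, and the triple bond C3-C8 between them. The pyrone is a six-membered ring of five carbons and one oxygen, with a carbonyl carbon beside the ring oxygen. Going round from the carbonyl carbon, the ring runs through C1, C6, C5 and C2 to the ring oxygen, and C1, C6 and C2 each carry a hydrogen. In both members, two bonds form: C1-C3 and C2-C8. C1 and C2 are the ends of the diene; C1 stands next to the carbonyl carbon and C2 next to the ring oxygen. No bond is drawn as breaking. C1-C6 and C5-C2 each drop to a single bond, C6-C5 rises to a double bond, and C3-C8 goes from triple to double. The one group that is changed sits on C5: a methoxy group, bonded through its oxygen, in the methoxy member, and a trifluoromethyl group, bonded through its carbon, in the trifluoromethyl member. C5 forms no new bond; it stands directly next to C2, and two bonds away from C1 by way of C6. Each product is a bridged bicyclic lactone with C1 and C2 as bridgeheads, joined by three two-atom bridges: the carbonyl carbon with the ring oxygen, the pair C5 and C6, and the pair C3 and C8.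

One set of geometries, from B3LYP-D3(BJ)/def2-SVP, serves both levels; at 1.0 kcal/mol or less a gap counts as too close to call; the barriers are told in electronic energy, in the gas phase; the zero of both barriers is the separated molecules. At M06-2X/def2-TZVP the calculation gives 24.2 kcal/mol for the methoxy member and 25.4 kcal/mol for the trifluoromethyl member, a gap of 1.2 kcal/mol with the methoxy member as the lower. For the methoxy member the barrier at ωB97M-V/def2-TZVP is 23.1 kcal/mol, for the trifluoromethyl member it is 24.1 kcal/mol: the two lie 1.0 kcal/mol apart, too close to call. The change from M06-2X/def2-TZVP to ωB97M-V/def2-TZVP moves the methoxy member's barrier by -1.1 kcal/mol and the trifluoromethyl member's by -1.3 kcal/mol; with its sign, as the trifluoromethyl member's barrier less the methoxy member's, the gap reads +1.2 kcal/mol and then +1.0 kcal/mol: a move of 0.2 kcal/mol. Over 533 counted pairs, made of 315 reactions of this class, by size, the median move is 0.5 kcal/mol for a barrier and 0.3 kcal/mol for a gap, and eight gaps of ten move by 0.6 kcal/mol or less; of the 319 pairs whose gap is called at M06-2X/def2-TZVP, the order is kept at ωB97M-V/def2-TZVP by 273, turned round by none and too close to call for 46; this pair is among those counted. For a further pair of this class, take the gap at M06-2X/def2-TZVP as the estimate of the gap at ωB97M-V/def2-TZVP, usually to within 0.6 kcal/mol; a barrier by itself moves by 0.5 kcal/mol in the median, more than a gap (0.3 kcal/mol) but less than twice as far; these numbers leave aside how near either level comes to the truth. With 0.2 kcal/mol, the move of this pair's gap lies within the 0.6 kcal/mol that eight of ten keep; the order of the two is called at M06-2X/def2-TZVP and too close to call at ωB97M-V/def2-TZVP.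

How often such an estimate holds was counted on some computed cases of the class; for further cases it may hold less often.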